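The bonds at stake, read from `COC(=O)C[N+:2](=[CH2:8])[O-:1].N#CC[CH:7]=[CH2:6]>>COC(=O)C[N:2]1[CH2:8][CH2:6][C@@H:7](CC#N)[O:1]1`, are C8-C6 and O1-C7, which form, and C8-N2 and C6-C7, which each drop to a single bond. As drawn, from left to right, this step is a 1,3-dipolar cycloaddition of a nitrone to an alkene. The nitrone `[CH2:8]=[N+:2]([O-:1])CC(=O)OC` has a positively charged nitrogen, N2, joined by a double bond to the methylene carbon C8 and by a single bond to the negatively charged oxygen O1. The third group on N2 is a methylene carrying a methyl ester. In the alkene `[CH2:6]=[CH:7]CC#N`, C6 is the bare methylene end, and C7 carries one hydrogen and a cyanomethyl group. The product `COC(=O)C[N:2]1[CH2:8][CH2:6][C@@H:7](CC#N)[O:1]1` is an isoxazolidine, a neutral five-membered ring of N2, C8, C6, C7 and O1. In it, C8 and C6 are ring methylene groups, O1 is a ring oxygen bonded to both N2 and C7, and C7 is a stereocentre bearing O1, C6, cyanomethyl and hydrogen. In this class two molecules meet at the saddle point; level, geometries and harmonic frequencies: B3LYP-D3(BJ)/def2-SVP, gas phase; both barriers count from the separated molecules. This step's numbers are for its endo transition state, which lies above the exo one. The zero-point energy is the vibrational energy left at absolute zero; the saddle point's share less the starting point's is added to the electronic barrier. This step's barrier: 2.3 kcal/mol in electronic energy, 4.0 kcal/mol with zero-point energy; the correction is +1.7 kcal/mol. The class is counted over 319 steps: their median correction is +1.6 kcal/mol, and four in five of them fall between +1.2 kcal/mol and +1.9 kcal/mol; the step told here lies inside that range. For a further step of the class: its electronic barrier plus 1.6 kcal/mol, margin 0.4 kcal/mol: enough in at least four of five counted steps. On this step the rule predicts 3.9 kcal/mol, the calculation finds 4.0 kcal/mol, 0.1 kcal/mol away, inside the margin.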